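Question: for the rearrangement `CC(=O)[CH:4](C)[C:6]1=[N:9][CH2:7]1>>CC(=O)[CH:4](C)[CH2:7][N+:9]#[C-:6]`, estimate from the structures alone the barrier, the lengths of the two breaking bonds at the saddle point and the position of the transition state, then set each estimate against the calculation.

The forecaster thought at once of a small unsaturated nitrogen ring that opens to an open-chain isocyanide. The reactant `CC(=O)[CH:4](C)[C:6]1=[N:9][CH2:7]1` carries a ring of three atoms, C6, N9 and C7. C6 bears the side chain through C4, and C4 in turn holds a methyl group and an acetyl group. In the product `[C-:6]#[N+:9][CH2:7][CH:4](C)C(C)=O` the side chain sits on C7. The bond C4-C7 forms, C4-C6 breaks, and C7-C6 breaks, which leaves C6 as the terminal carbon on N9.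

The forecaster pictured all of this as one motion in which C4 would bridge C6 and C7 while the ring opens. It reasoned that the secondary carbon with its carbonyl neighbour should migrate somewhat more readily than a primary one, and that this would take a little off the barrier. The forecaster judged that the acetyl group would give the transition state no strong help. It argued that breaking two carbon-carbon bonds while making only one, through a bridging carbon, should be a demanding reorganisation, so the barrier was expected to lie where thermal skeletal rearrangements of small rings usually lie. For the geometry, the forecaster expected C4 to stand roughly between its old and its new partner, with the bond to the old one stretched. The ring bond was expected to be the more elongated of the two, since the forecaster thought that ring opening would run in front of the migration. With bond breaking pictured as advanced, the new bond as still forming and the step as energy-releasing, the forecaster concluded that the saddle point should be central.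

Now the calculation, beginning with the geometry. The three reacting atoms C4, C6 and C7 form a ring of three atoms at the saddle point. The migrating bond starts from a C4-C6 distance of 1.49 Å at the reactant end of the path, and the optimised saddle point has a C4-C6 distance of 1.82 Å at the transition state. On this length, the forecast of 1.95 Å for C4-C6 is 0.13 Å longer than the calculated value and counts as a hit. The ring bond starts from a C7-C6 distance of 1.45 Å at the reactant end of the path and reaches a C7-C6 distance of 1.74 Å at the transition state. The forecast of 2.15 Å for C7-C6 is 0.41 Å longer than the calculated value. The bond being made shows a C4-C7 distance of 2.15 Å, against a C4-C7 distance of 1.54 Å at the product end of the path.

How far have the bonds come? A word on terms: by bond order is meant the Wiberg bond order in the IAO basis, by charge the IAO charge, at B3LYP-D3(BJ)/def2-SVP. Computed in this way, C4-C6 has covered 44% of the way to its product bond order at the transition state, and C7-C6 has covered 38% of the way to its product bond order. The guess that the ring bond would be the more elongated and would lead does not hold: C4-C6 is longer and, by this measure, slightly further along. For the new bond, C4-C7 has covered 29% of the way to its product bond order. Over all of them, on average the three forming and breaking bonds stand at 37% of their change in bond order. As to the position on the path, the blind forecast that the transition state would be central does not hold: the saddle point is early.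

The saddle point is marked by a single imaginary frequency of 517i cm-1, and C4-C6 makes up 68% of the stretching of the three forming and breaking bonds in the imaginary mode.

The energies remain. For these, what follows is electronic energy at ωB97M-V/def2-TZVP on geometries from B3LYP-D3(BJ)/def2-SVP in the gas phase wherever nothing else is named, with each barrier counted from the minimum at the reactant end of the path. The two ends of the path are separated by a reaction energy in electronic energy between the minima at the two ends of the path at ωB97M-V/def2-TZVP//B3LYP-D3(BJ)/def2-SVP in the gas phase that comes to -18.2 kcal/mol. The climb comes out as a 73.4 kcal/mol barrier in electronic energy above the minimum at the reactant end of the path at ωB97M-V/def2-TZVP//B3LYP-D3(BJ)/def2-SVP in the gas phase. Set beside that number, the blind forecast of 44.0 kcal/mol for the barrier in electronic energy above the minimum at the reactant end of the path at ωB97M-V/def2-TZVP//B3LYP-D3(BJ)/def2-SVP in the gas phase lies 29.4 kcal/mol under the calculated value.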